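`c1cncc(-c2ccc[c:3]([N+:4]#[C-:5])c2)c1`

The aryl ring of the reactant carries two substituents: the isocyanide group, attached through N4 to C3, and a pyridyl ring that stands meta to C3. N4 bears a formal positive charge, C5 bears a formal negative charge, and a triple bond joins them. The reaction is drawn as `c1cncc(-c2ccc[c:3]([N+:4]#[C-:5])c2)c1>>c1cncc(-c2ccc[c:3]([C:5]#[N:4])c2)c1`. As drawn, from left to right, this step is a rearrangement of an isocyanide to a nitrile. In the product C5 is attached to C3, and N4 is bonded only to C5. The C3-C5 bond forms and the C3-N4 bond breaks.

The forecaster pictured a bridged transition state in which C3 would be partly bonded to both N4 and C5. The forecaster expected that the meta pyridyl ring would not strongly perturb the migration. It reasoned that the C3-N4 bond would have to weaken substantially before the C3-C5 bond gained much strength. The forecaster thought that this demand would govern the barrier. The forecaster reasoned that a carbon-carbon bond and a neutral nitrile would replace a carbon-nitrogen bond with formal charge separation. It thought that ring conjugation would stabilise both ends and should place an aryl case at the lower end of the driving force.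

One saddle point can carry several barrier values, all correct, so the quantity has to be fixed first. Unless something else is named, an energy here is an electronic energy at ωB97M-V/def2-TZVP on geometries from B3LYP-D3(BJ)/def2-SVP in the gas phase, and a barrier is counted from the reactant at its lowest located minimum. For this saddle point the calculation finds a barrier in electronic energy above the reactant at its lowest located minimum at ωB97M-V/def2-TZVP//B3LYP-D3(BJ)/def2-SVP in the gas phase that comes to 37.2 kcal/mol. The blind forecast of 38.0 kcal/mol for the barrier in electronic energy above the reactant at its lowest located minimum at ωB97M-V/def2-TZVP//B3LYP-D3(BJ)/def2-SVP in the gas phase lies 0.8 kcal/mol over the calculated value and counts as a hit.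

The same geometries can also be taken through other methods. With the saddle point and the minima on both sides kept as optimised at B3LYP-D3(BJ)/def2-SVP, the barrier in electronic energy above the reactant at its lowest located minimum in the gas phase comes to 42.2 kcal/mol at B3LYP-D3(BJ)/def2-SVP, 39.4 kcal/mol at B3LYP-D3(BJ)/def2-TZVP, 38.4 kcal/mol at M06-2X/6-31G(d), 37.9 kcal/mol at PBE0-D3(BJ)/def2-TZVP and 37.2 kcal/mol at ωB97M-V/def2-TZVP. Each of these values can be read as a shift from the method that supplied the geometries. Set against B3LYP-D3(BJ)/def2-SVP, B3LYP-D3(BJ)/def2-TZVP//B3LYP-D3(BJ)/def2-SVP lowers the barrier, counted from the reactant at its lowest located minimum, by 2.8 kcal/mol, both in electronic energy in the gas phase. In the same comparison, set against B3LYP-D3(BJ)/def2-SVP, M06-2X/6-31G(d)//B3LYP-D3(BJ)/def2-SVP lowers the barrier, counted from the reactant at its lowest located minimum, by 3.8 kcal/mol, both in electronic energy in the gas phase. Likewise, set against B3LYP-D3(BJ)/def2-SVP, PBE0-D3(BJ)/def2-TZVP//B3LYP-D3(BJ)/def2-SVP lowers the barrier, counted from the reactant at its lowest located minimum, by 4.3 kcal/mol, both in electronic energy in the gas phase.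

A continuum solvent comes last. Going from the gas phase to a conductor-like polarizable continuum model of acetonitrile at B3LYP-D3(BJ)/def2-SVP, in electronic energy, moves the barrier, counted from the reactant at its lowest located minimum, by 0.3 kcal/mol, which counts as about the same. Next, going from the gas phase to the SMD (solvation model based on density) continuum model of acetonitrile at B3LYP-D3(BJ)/def2-SVP, in electronic energy, moves the barrier, counted from the reactant at its lowest located minimum, by 0.5 kcal/mol, which counts as about the same. Two further continuum models remain. Going from the gas phase to a conductor-like polarizable continuum model of toluene at B3LYP-D3(BJ)/def2-SVP, in electronic energy, moves the barrier, counted from the reactant at its lowest located minimum, by 0.2 kcal/mol, which counts as about the same. In the same way, going from the gas phase to the SMD (solvation model based on density) continuum model of toluene at B3LYP-D3(BJ)/def2-SVP, in electronic energy, moves the barrier, counted from the reactant at its lowest located minimum, by 0.3 kcal/mol, which counts as about the same.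

The step ends at the nitrile. The path closes with a -19.6 kcal/mol reaction energy in electronic energy between the minima at the two ends of the path at ωB97M-V/def2-TZVP//B3LYP-D3(BJ)/def2-SVP in the gas phase. Beside it stands a -19.2 kcal/mol reaction energy in electronic energy between the minima at the two ends of the path at B3LYP-D3(BJ)/def2-SVP in the gas phase. The step also carries a -19.6 kcal/mol reaction energy in electronic energy between the separate, relaxed molecules of the two sides at ωB97M-V/def2-TZVP//B3LYP-D3(BJ)/def2-SVP in the gas phase. The blind forecast of -23.0 kcal/mol for the reaction energy in electronic energy between the separate, relaxed molecules of the two sides at ωB97M-V/def2-TZVP//B3LYP-D3(BJ)/def2-SVP in the gas phase lies 3.4 kcal/mol under the calculated value.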